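`Fc1ccccc1[C@@H:1]1[CH2:3][C:4](c2ccccc2)=[N:9]1>>Fc1ccccc1/[CH:1]=[N:9]\[C:4](c1ccccc1)=[CH2:3]`

`c1ccc([C:4]2=[N:9][C@H:1](C3CC3)[CH2:3]2)cc1>>c1ccc([C:4](/[N:9]=[CH:1]\C2CC2)=[CH2:3])cc1`

One class holds both reactions shown: taken from left to right as drawn, either one is a four-electron ring opening of a 1-azetine.

One group separates the two reactions: the 2-fluorophenyl member carries a 2-fluorophenyl group on C1, and the cyclopropyl member carries a cyclopropyl group there. On the left-hand side of each reaction stands a four-membered ring built from C1, C3, C4 and N9, in which C4 and N9 are joined by a double bond. C1 is a ring carbon with one hydrogen and the varied group, C3 is a methylene carbon, and C4 bears a phenyl group. On the right-hand side of each reaction stands an open chain in which C3, C4, N9 and C1 are linked in that sequence. C3-C1 breaks, and the ring is gone with it. C3-C4 rises to a double bond, which makes C3 a terminal methylene end on C4. N9-C1 rises to a double bond. C4-N9 drops to a single bond. The varied group stands directly on C1 on both sides, an atom whose bonds change: C1 is one end of the broken bond and one end of the new double bond to N9. In the cyclopropyl member, one carbon of the three-membered ring is bonded to C1. In the 2-fluorophenyl member, the fluorine sits on the ring carbon next to the one bonded to C1.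

Right-hand side less left-hand side, taken between the reactant and the product, each at its lowest located minimum: that is either member's reaction energy; neither the kind of energy nor the medium changes: each number is an electronic reaction energy in the gas phase; lower means further towards the negative; at 1.0 kcal/mol or less apart, two reaction energies are too close to call; the structures of reactants and products were optimised once, at B3LYP-D3(BJ)/def2-SVP, and both levels use them. The 2-fluorophenyl member's reaction energy at M06-2X/def2-TZVP amounts to 1.2 kcal/mol, the cyclopropyl member's to -2.2 kcal/mol: the cyclopropyl member is lower in reaction energy by 3.4 kcal/mol. At ωB97M-V/def2-TZVP, 3.2 kcal/mol is computed as the reaction energy of the 2-fluorophenyl member, 0.0 kcal/mol as that of the cyclopropyl member; the difference comes to 3.2 kcal/mol, and the lower value belongs to the cyclopropyl member. Run the cyclopropyl member's reaction forwards and the 2-fluorophenyl member's backwards, on paper: the energy of that exchange is the cyclopropyl member's reaction energy less the 2-fluorophenyl member's. Putting ωB97M-V/def2-TZVP in place of M06-2X/def2-TZVP shifts the 2-fluorophenyl member's reaction energy by +2.0 kcal/mol and the cyclopropyl member's by +2.2 kcal/mol; the difference between the two changes by 0.2 kcal/mol, from -3.4 kcal/mol to -3.2 kcal/mol. From 336 reactions of this class 399 pairs were formed and counted: 0.2 kcal/mol is the median size of a difference's change, 2.1 kcal/mol that of a reaction energy's shift; in eight pairs out of ten the change is 0.6 kcal/mol or less; a lower member can be named at M06-2X/def2-TZVP in 296 pairs: at ωB97M-V/def2-TZVP the same member is lower in 273, the other in none, and the call is too close in 23; this pair is part of that count. If the pair is a new one of this class, carry the difference at M06-2X/def2-TZVP over unchanged; eight times out of ten the difference at ωB97M-V/def2-TZVP lies within 0.6 kcal/mol of that; of the 296 ranked pairs the ranking survives in 273; single reaction energies are shifted at least twice as much, 2.1 kcal/mol against 0.2 kcal/mol in the median; the 0.6 kcal/mol reflects how the differences scatter, not how accurate either level is. Carried over unchanged, this pair's difference would be off by 0.2 kcal/mol, within the 0.6 kcal/mol allowed; and the cyclopropyl member keeps the lower reaction energy from M06-2X/def2-TZVP to ωB97M-V/def2-TZVP.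

How often such an estimate holds was counted on some computed cases of the class; for further cases it may hold less often.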